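In `[H]/N=[C:4](N)/[N+:3](=[CH:1]/C)[CH-:5]C` the nitrogen N3 carries a formal positive charge and holds three carbon neighbours. One is C4, the carbon of an amidine group, which also bears an amino group and an imine nitrogen with its hydrogen. Another is C1, doubly bonded to N3 and carrying a methyl group and a hydrogen. The last is C5, a carbon with a formal negative charge, a hydrogen and a methyl group of its own.

What has to change to reach `[H]/N=[C:4](\N)[CH:5](C)/[N:3]=[CH:1]\C`? There C4 is attached to C5, and N3 keeps only C1 and C5 as neighbours. So the amidine carbon moves from the nitrogen to the adjacent carbon: C5-C4 forms and C4-N3 breaks, in the same step. The formal charges on N3 and C5 are gone in the product as drawn, while C1 stays doubly bonded to N3 in both drawings.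

On what footing do the energies stand? The saddle point and the minima on both sides of it were optimised at B3LYP-D3(BJ)/def2-SVP, and every other level enters as a single point on those geometries. Throughout, energies are given in electronic energy at B3LYP-D3(BJ)/def2-SVP in the gas phase, unless something else is named, and a barrier is counted from the minimum at the reactant end of the path.

How high is the climb to the saddle point, and how does the number read at each level? For this migration, on the geometries optimised at B3LYP-D3(BJ)/def2-SVP, the saddle point's and those of the minima on both sides, the barrier in electronic energy above the minimum at the reactant end of the path in the gas phase comes to 32.1 kcal/mol at B3LYP-D3(BJ)/def2-SVP, 31.8 kcal/mol at B3LYP/def2-SVP, 28.5 kcal/mol at M06-2X/def2-TZVP and 28.7 kcal/mol at ωB97M-V/def2-TZVP.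

How much energy separates the two minima? The geometry's own level yields a reaction energy in electronic energy between the minima at the two ends of the path at B3LYP-D3(BJ)/def2-SVP in the gas phase that comes to -40.4 kcal/mol. Leaving out the dispersion term brings a reaction energy in electronic energy between the minima at the two ends of the path at B3LYP/def2-SVP//B3LYP-D3(BJ)/def2-SVP in the gas phase that comes to -40.8 kcal/mol. Next comes a reaction energy in electronic energy between the minima at the two ends of the path at M06-2X/def2-TZVP//B3LYP-D3(BJ)/def2-SVP in the gas phase that comes to -44.2 kcal/mol. The fourth level returns a reaction energy in electronic energy between the minima at the two ends of the path at ωB97M-V/def2-TZVP//B3LYP-D3(BJ)/def2-SVP in the gas phase that comes to -46.9 kcal/mol.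

What remains is the distance of each barrier from that of the geometry's own level, taken in the same order. For the level nearest in name, going from B3LYP-D3(BJ)/def2-SVP to B3LYP/def2-SVP//B3LYP-D3(BJ)/def2-SVP, in electronic energy in the gas phase, moves the barrier, counted from the minimum at the reactant end of the path, by 0.3 kcal/mol, which counts as about the same. For the next one, going from B3LYP-D3(BJ)/def2-SVP to M06-2X/def2-TZVP//B3LYP-D3(BJ)/def2-SVP, in electronic energy in the gas phase, lowers the barrier, counted from the minimum at the reactant end of the path, by 3.6 kcal/mol. For the remaining one, going from B3LYP-D3(BJ)/def2-SVP to ωB97M-V/def2-TZVP//B3LYP-D3(BJ)/def2-SVP, in electronic energy in the gas phase, lowers the barrier, counted from the minimum at the reactant end of the path, by 3.3 kcal/mol.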